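Start with what is drawn and trust nothing else yet. The reactant is `Br[C:5]1=[CH:8][C@H:2]([SiH3:4])[CH:9]=[CH:6]1`. Its ring has five carbons, in the order C5, C8, C2, C9, C6. Bromine sits on C5. The silyl group sits on C2, the one saturated ring carbon, which also carries a hydrogen. C2 has two ring neighbours, C8 and C9, and each of them belongs to a double bond: C8 is doubly bonded to C5, and C9 is doubly bonded to C6. So the carbon that holds silicon stands next to both ends of the diene. The two neighbours are not alike, though. C8 is attached to the carbon bearing bromine, while C9 is attached to C6, which bears only a hydrogen.

What does the arrow ask of these atoms? The whole step as drawn is `Br[C:5]1=[CH:8][C@H:2]([SiH3:4])[CH:9]=[CH:6]1>>Br[C:5]1=[CH:6][C@@H:9]([SiH3:4])[CH:2]=[CH:8]1`.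

The step drawn here, read from left to right, is a [1,5]-sigmatropic shift of a silyl group around a cyclopentadiene ring.

Now read the two sides against each other. On the right, C9 is the saturated carbon, with silicon and a hydrogen on it. Silicon has moved to the neighbouring ring carbon, so Si4-C9 forms and Si4-C2 breaks. The double bonds have moved as well: C2-C8 rises to a double bond and C6-C5 rises to a double bond, while C9-C6 drops to a single bond and C5-C8 drops to a single bond. Bromine stays on C5, and the five ring atoms stay joined in the same sequence.

What could be said from these drawings alone, before any number? The forecaster reasoned that silicon was large and formed long and easily polarised bonds to carbon. The forecaster thought that silicon could reach C2 and C9 at once through a bridging geometry. The forecaster argued that the migrating bond was weaker than a carbon-hydrogen bond. These features should keep the barrier down. The forecaster reasoned that C2 and C9 each stood two bonds from C5 around the ring. Reactant and product would then be near mirror arrangements and close in energy. The transition state should therefore lie midway along the path. The forecaster pictured silicon bridging both carbons while the ring reorganised in one concerted motion. The forecaster expected the breaking of Si4-C2 and the forming of Si4-C9 to advance together in a single smooth stage.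

Those are claims, and each needs testing. Three things have to be known: where the top of the path lies, what its height is, and how the two bonds to silicon move.

What follows is electronic energy at B3LYP-D3(BJ)/def2-SVP in the gas phase wherever nothing else is named, with each barrier counted from the minimum at the reactant end of the path. By bond order is meant the Wiberg bond order in the IAO basis, by charge the IAO charge.

Where does the transition state lie? The transition state comes at 50% of the stretch of the path in which the bonds change. What is there to inspect in the molecule at that point? The atoms to watch are silicon and the ring carbons C2 and C9: at 50% of the stretch of the path in which the bonds change the electronic energy at B3LYP-D3(BJ)/def2-SVP in the gas phase is 14.4 kcal/mol above the minimum at the reactant end of the path, with Si4-C9 at 2.16 Å (bond order 0.43), Si4-C2 at 2.16 Å (0.43). The blind forecast that the transition state would be central holds: judged by how far the bond changes have come, the transition state is central.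

How firm is the height of that top? The climb comes out as a 14.4 kcal/mol barrier in electronic energy above the minimum at the reactant end of the path at B3LYP-D3(BJ)/def2-SVP in the gas phase. Beside it stands a 13.0 kcal/mol barrier in electronic energy above the minimum at the reactant end of the path at ωB97M-V/def2-TZVP//B3LYP-D3(BJ)/def2-SVP in the gas phase. On the height, the blind forecast of 14.0 kcal/mol for the barrier in electronic energy above the minimum at the reactant end of the path at B3LYP-D3(BJ)/def2-SVP in the gas phase came out 0.4 kcal/mol too low, which counts as a hit.

Do the two bonds to silicon change one after the other, or in one motion? Each has to be asked about separately. Si4-C9 is half changed at 50% of the stretch of the path in which the bonds change; Si4-C2 is half changed at 50% of that stretch. The blind forecast that the two bonds would change together along the path is left without a verdict here. The shape of the path is the next matter: the forecast that the path would run in one stage holds: along the path the bonds change in one stage.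

One place remains to inspect, the far edge of the stretch in which the bonds change. What do the two contacts to silicon look like there? The same pair of distances can be read at that edge: at 100% of the stretch of the path in which the bonds change the electronic energy at B3LYP-D3(BJ)/def2-SVP in the gas phase is 2.1 kcal/mol above the minimum at the reactant end of the path, with Si4-C9 at 1.94 Å (bond order 0.77), Si4-C2 at 2.59 Å (0.07).

The point at 100% of that stretch is not the path's end: its energy stands 2.1 kcal/mol above the minimum at the product end of the path. The calculation gives a reaction energy in electronic energy between the minima at the two ends of the path at B3LYP-D3(BJ)/def2-SVP in the gas phase that comes to 0.0 kcal/mol.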